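How high is the barrier for `C[C:8](=[O:6])[SiH2:1]c1ccccc1Cl>>C[C:8][O:6][SiH2:1]c1ccccc1Cl`, and what does its transition state look like?

At the sight of the structures the forecaster thought that silicon's strong preference for oxygen over carbon should make a new bond to O6 form readily. That is a good place to start, but let us read the drawing slowly, atom by atom, so that you can follow the thought. On the left, Si1 is bonded to C8, and C8 carries a methyl group and a double bond to O6. Si1 also carries two hydrogens and a benzene ring, and that ring has a chlorine next to the point of attachment. On the right, Si1 is bonded to O6, and C8 has two bonds, one to the methyl carbon and one to O6. So Si1-O6 forms, Si1-C8 breaks, and C8-O6 drops to a single bond. As drawn, from left to right, this step is a 1,2-shift of silicon from carbon to oxygen in an acylsilane.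

Now return to the forecaster, who looked at the price of this exchange. It argued that a carbon-oxygen double bond would give way to a single bond and that a divalent carbon would appear. The forecaster expected the whole step to be uphill for that reason. The forecaster expected a transition state resembling the product more than the reactant, so it should be late. It pictured Si1 bridging C8 and O6 at the saddle point, partly bonded to both. Both distances should be stretched past a normal single bond. The forecaster expected a barrier within thermal reach for a shift that makes a divalent carbon.

With those expectations in hand, turn to the calculation, and take the geometry before any energy. The saddle point on this path has a single imaginary frequency of 180i cm-1. Si1-O6 makes up 25% of the stretching of the two forming and breaking bonds in the imaginary mode, and Si1-C8 makes up 75% of the stretching of the two forming and breaking bonds in the imaginary mode.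

Look next at the carbon side, where the optimised structures have Si1-C8 at 1.95 Å at the reactant end of the path and then Si1-C8 at 2.07 Å at the transition state. The forecast of 2.25 Å for Si1-C8 came out 0.18 Å too long.

The oxygen side comes next, with Si1-O6 at 1.74 Å at the product end of the path, set against Si1-O6 at 1.82 Å at the transition state. The forecast of 1.92 Å for Si1-O6 came out 0.10 Å too long, which counts as a hit.

Distances are one measure, and you may now ask how far the bonding itself has come. The charges are IAO charges and the bond orders are of Wiberg's kind, in the IAO basis, at B3LYP-D3(BJ)/def2-SVP. The three bonds stand at an Si1-O6 bond order of 0.46 at the transition state, an Si1-C8 bond order of 0.44 and a C8-O6 bond order of 1.58. Counted as progress, Si1-O6 has made 66% of its change in bond order, and Si1-C8 has made 52% of its change in bond order. On average the two forming and breaking bonds stand at 59% of their change in bond order. As to the position of the saddle point, the blind forecast that the transition state would be late does not hold: the transition state is central. The path runs in two stages through a single transition state, with no minimum between them.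

The atoms have their part to tell as well. Silicon shows 0.69 e on Si1 at the reactant end of the path, then 0.94 e on Si1 at the transition state. Oxygen shows -0.38 e on O6 at the reactant end of the path, then -0.45 e on O6 at the transition state. The carbon shows 0.15 e on C8 at the reactant end of the path, then 0.06 e on C8 at the transition state.

What remains is the climb itself, the thing you asked about. What follows is electronic energy at ωB97M-V/def2-TZVP on geometries from B3LYP-D3(BJ)/def2-SVP in the gas phase wherever nothing else is named, with each barrier counted from the minimum at the reactant end of the path. The step as a whole comes with a reaction energy in electronic energy between the minima at the two ends of the path at ωB97M-V/def2-TZVP//B3LYP-D3(BJ)/def2-SVP in the gas phase that comes to 26.7 kcal/mol.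

Does a surrounding medium change the climb? Going from the gas phase to the SMD (solvation model based on density) continuum model of acetonitrile at B3LYP-D3(BJ)/def2-SVP, in electronic energy, moves the barrier, counted from the reactant at its lowest located minimum, by 0.2 kcal/mol, which counts as about the same. And toluene? Going from the gas phase to the SMD (solvation model based on density) continuum model of toluene at B3LYP-D3(BJ)/def2-SVP, in electronic energy, moves the barrier, counted from the reactant at its lowest located minimum, by 0.3 kcal/mol, which counts as about the same.

Now for the height itself. With the saddle point and the minima on both sides kept as optimised at B3LYP-D3(BJ)/def2-SVP, the barrier in electronic energy above the minimum at the reactant end of the path in the gas phase comes to 37.3 kcal/mol at B3LYP-D3(BJ)/def2-SVP, 34.8 kcal/mol at B3LYP/6-31G(d), 33.3 kcal/mol at B3LYP-D3(BJ)/def2-TZVP, 32.5 kcal/mol at PBE0-D3(BJ)/def2-TZVP and 29.5 kcal/mol at ωB97M-V/def2-TZVP. The blind forecast of 28.0 kcal/mol for the barrier in electronic energy above the minimum at the reactant end of the path at ωB97M-V/def2-TZVP//B3LYP-D3(BJ)/def2-SVP in the gas phase came out 1.5 kcal/mol too low, which counts as a hit.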